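In `CCC[C:6]#[N+:4][S-:2].CS[C:1](C)=[CH2:5]>>CCC[C:6]1=[N:4][S:2][C@@:1](C)(SC)[CH2:5]1` the bonds that have to be made are C6-C5 and S2-C1. As drawn, from left to right, this step is a 1,3-dipolar cycloaddition of a nitrile sulfide to an alkene. Two other bonds change their order: C6-N4 drops from a triple to a double bond, and C5-C1 drops to a single bond. The drawn structures show no bond that breaks. No hydrogen atom changes its place and no atom is lost, so the product holds exactly the atoms of the two starting molecules.

The nitrile sulfide `CCC[C:6]#[N+:4][S-:2]` offers a chain of three reacting atoms, C6, N4 and S2. As drawn, C6 is joined to N4 by a triple bond, N4 carries a formal positive charge and S2 a formal negative charge. S2 stands at the end of the chain and bears no other group. C6 bears a straight propyl chain, whose methylene group stands next to C6.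

The alkene `[CH2:5]=[C:1](C)SC` has a terminal double bond between C1 and C5. C5 is a methylene end with two hydrogens and no other group. C1 carries two groups, a methyl group and a methylthio group, and the sulfur of the methylthio group is bonded directly to C1. That sulfur is a different atom from S2 and stands in none of the bonds that change.

The drawing fixes the way round in which the two molecules join. The methylene end C5 goes to the carbon end of the nitrile sulfide, C6, and the doubly substituted C1 goes to its sulfur end, S2.

The product `CCC[C:6]1=[N:4][S:2][C@@:1](C)(SC)[CH2:5]1` holds a five-membered ring of three carbons, one nitrogen and one sulfur. A second sulfur stands outside that ring, in the methylthio group. The nitrogen-sulfur bond is single on both sides as drawn, and the formal charges on N4 and S2 are gone in the product. C6 keeps the propyl chain and now has a double bond to N4. C5 is a ring methylene group between C6 and C1. C1 is a quaternary carbon bearing S2, C5, the methyl group and the methylthio group, four different groups, and the drawn product shows one configuration at that centre.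

Energies are electronic, at B3LYP-D3(BJ)/def2-SVP in the gas phase, counted from the complex of the two partners; how far a bond has come means the share made of its change in Wiberg bond order between the path's two ends. 13.7 kcal/mol up to the saddle point, -32.5 kcal/mol from end to end of the path. The saddle point in numbers: C6-C5 2.14 Å (bond order 0.33) and S2-C1 3.07 Å (bond order 0.18). At the saddle point the two forming bonds have come 26% of their way on the mean; its class, 410 steps computed alike, has a median of 27%, with eight of ten from 22% to 32%: this step lies inside that span. Cut in two at their median reaction energy, -33.6 kcal/mol, these steps part so: the more downhill half has its saddle points at a median of 26%, the other half at 29%: in this class the bonds have come less far at the saddle points of the more downhill steps; this step is of the less downhill half. Three classes, computed alike and ordered by their median reaction energies, each with that median and, behind it, the median of how far the bonds have come at its saddle points: this step's own class, 410 steps: -33.6 kcal/mol, 27%; 209 steps of the kind a four-electron ring opening of a 2H-oxete: -27.6 kcal/mol, 48%; 90 steps of the kind a retro-Diels-Alder loss of an alkyne from a 7-oxanorbornadiene to a furan: +11.2 kcal/mol, 60%. With the geometries unchanged, a better level, ωB97M-V/def2-TZVP, gives this step a barrier of 17.9 kcal/mol and a reaction energy of -40.7 kcal/mol. At ωB97M-V/def2-TZVP the median reaction energy for this step's class would be about -44 kcal/mol in place of -33.6 kcal/mol.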